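The forecaster in this case could see the structures and the bonds that change, and it could see no number from the calculation. The reaction as drawn is `CCNC(=O)Nc1cc2c(-c3ccnc(C)c3)ccc(COC(=O)N3CC[N:1](C)CC3)c2cn1.Fc1ccc([CH2:6][Br:4])cc1>>CCNC(=O)Nc1cc2c(-c3ccnc(C)c3)ccc(COC(=O)N3CC[N+:1](C)([CH2:6]c4ccc(F)cc4)CC3)c2cn1.[Br-:4]`. As drawn, from left to right, this step is a displacement of halide from an alkyl halide by a tertiary amine.

The substrate has an ethyl urea group on a fused bicyclic core. That core also carries a methylpyridine ring and a methylene group linked through oxygen to a carbamate. A six-membered ring with two nitrogens closes on the carbamate nitrogen. The ring nitrogen opposite that one is N1, which bears a methyl group. In the fluorobenzyl bromide, C6 is the methylene carbon between the fluorinated ring and Br4. N1-C6 forms and C6-Br4 breaks. In the products N1 carries a formal positive charge and Br4 is a bromide anion.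

The forecaster reasoned that nothing would solvate the growing charges, and it thought that their separation would have to be paid for. It expected several features to moderate that cost. The forecaster judged C6 a good substitution centre, because the aromatic ring should overlap with the orbital at that carbon. Bromide should be a good leaving group with a fairly weak bond to carbon. N1 should be a reasonably strong nucleophile. The forecaster concluded that these features would temper the barrier without removing it. It expected C6-Br4 to be stretched beyond its normal length, since the bromide would have to be largely expelled with no solvent present. It expected N1-C6 to be longer than in the product, since the benzylic carbon should hold its partners less tightly at the transition state.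

Structures and energies are those of the neural network potential OrbMol v2, which imitates ωB97M-V/def2-TZVPD; only one starting conformer was followed. Unless something else is named, an energy here is an electronic energy from OrbMol v2 in the gas phase and a barrier is counted from the complex of the two partners. For this step the calculation arrives at a barrier that comes to 25.4 kcal/mol. The blind forecast of 19.0 kcal/mol for the barrier was 6.4 kcal/mol too low.

Now the geometry. Charges are GFN2-xTB charges and bond orders are Wiberg bond orders from GFN2-xTB, on the potential's geometries. The bond between the nitrogen and the benzylic carbon has a bond order of 0.32 for N1-C6 at the transition state. Its length is an N1-C6 distance of 1.53 Å at the product end of the path, against an N1-C6 distance of 2.01 Å at the transition state. The forecast of 2.10 Å for N1-C6 was 0.09 Å too long, which counts as a hit.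

The leaving bromide comes next, with a bond order of 0.46 for C6-Br4. Its bond to the benzylic carbon spans a C6-Br4 distance of 1.96 Å at the reactant end of the path, against a C6-Br4 distance of 2.58 Å at the transition state. The forecast of 2.50 Å for C6-Br4 was 0.08 Å too short, which counts as a hit.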